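`CS[C:9](=[S:1])[O:2][CH2:7][CH2:5]c1ccc(C(C)=O)cc1>>CS[C:9]([SH:1])=[O:2].CC(=O)c1ccc([CH:5]=[CH2:7])cc1`

`CS[C:9](=[S:1])[O:2][CH2:7][CH2:5]CC#N>>CS[C:9]([SH:1])=[O:2].N#CC[CH:5]=[CH2:7]`

The two reactions shown share their class: either one, taken from left to right as drawn, is a Chugaev elimination.

Same in both: the named atoms C9, S1, O2, C7, C5 and H5, and one of the two molecules on the right. Left-hand side of each reaction: a single molecule, with C9 doubly bonded to S1 and singly bonded to O2, then the chain from O2 through C7 to C5, and H5 on C5. Right-hand side: two separate molecules. One is identical for both members, with the former H5 on S1 and C9 doubly bonded to O2. The other is an alkene whose double bond joins C5 and C7.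

Changes, told once for both: H5-S1 is the new bond. H5-C5 breaks, and C7-O2 breaks. C5-C7 rises to a double bond, O2-C9 rises to a double bond, and C9-S1 drops to a single bond.

The one group that differs is the group on C5. In the 4-acetylphenyl member it is a benzene ring joined to C5 through a ring carbon, with an acetyl group para to that link. In the cyanomethyl member it is a methylene joined to C5, and that methylene bears the cyano group. On the left, this group stands directly on C5, one of the atoms whose bonds change, and next to C7. On the right it stands on C5 again, now an alkene carbon. The acetyl and cyano groups themselves lie further off, beyond the atom attached to C5.

The four reaction energies are computed at B3LYP-D3(BJ)/def2-SVP for the gas phase; a difference of 1.0 kcal/mol or less is too close to call; above that, the lower reaction energy is the more negative or less positive one; neither kind of energy has structures of its own: structures and harmonic frequencies are those of B3LYP-D3(BJ)/def2-SVP; a reaction energy is, for both members, the difference between the separate, relaxed molecules of the two sides, left-hand side subtracted from right-hand side; each free energy is that of ideal gases at 1 atm and 298.15 K; where one molecule becomes two, vibration is traded for the free motion of a further molecule, and the entropy so gained puts the reaction energy in free energy below the electronic one.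

For the reaction energy in electronic energy the calculation returns 11.9 kcal/mol for the 4-acetylphenyl member and 16.0 kcal/mol for the cyanomethyl member, so that the 4-acetylphenyl member lies 4.1 kcal/mol lower.

In free energy the 4-acetylphenyl member shows a reaction energy of -6.0 kcal/mol, the cyanomethyl member one of -2.4 kcal/mol; the 4-acetylphenyl member's reaction energy is the lower of the two, by 3.6 kcal/mol.

The difference, the cyanomethyl member's reaction energy less the 4-acetylphenyl member's, is what a formal exchange would cost or give: the cyanomethyl member's reaction forwards together with the 4-acetylphenyl member's backwards.

On going from electronic energy to free energy the reaction energy of the 4-acetylphenyl member shifts by -17.9 kcal/mol, the one of the cyanomethyl member by -18.4 kcal/mol; the difference between the two changes by 0.5 kcal/mol, from +4.1 kcal/mol to +3.6 kcal/mol.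

From 92 reactions of this class 75 pairs were formed and counted: the median sizes are 18.4 kcal/mol for the shift of a reaction energy and 0.6 kcal/mol for the change of a difference; in eight pairs out of ten the change stays at 0.9 kcal/mol or less; of 61 pairs with a lower member in electronic energy, that member is still the lower in free energy in 57, the other one in none, and the call is too close in 4; this pair is part of that count.

If the pair is a new one of this class, estimate the difference in free energy by the one in electronic energy; eight times out of ten the two lie within 0.9 kcal/mol; in 57 of the 61 ranked pairs the lower member stays the same; single reaction energies are shifted at least twice as much, 18.4 kcal/mol against 0.6 kcal/mol in the median; the accuracy of the harmonic treatment is not what these counts test.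

For this pair the rule is off by 0.5 kcal/mol, a miss within the 0.9 kcal/mol that covers eight pairs in ten; and the 4-acetylphenyl member keeps the lower reaction energy from electronic energy to free energy.

How often such an estimate holds was counted on some computed cases of the class; for further cases it may hold less often.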